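What bonds change in `[F:5][C:4][F:3].CC(C)(F)[C:9]#[CH:6]>>CC(C)(F)[C:9]1=[CH:6][C@@:4]1([F:5])[F:3]`, and what does the calculation give for its barrier?

Two bonds have to be made, C4-C6 and C4-C9, and none is drawn as breaking. As drawn, from left to right, this step is an addition of a singlet carbene to an alkyne (a cyclopropene forms). The carbene is difluorocarbene: C4 is neutral, carries F3 and F5, and has no other neighbour. The alkyne is a terminal one. Its end carbon C6 bears one hydrogen, and its inner carbon C9 bears a carbon that holds two methyl groups and a fluorine. In the product C4, C6 and C9 make up a three-membered ring, with C4 as its saturated carbon; C6-C9, a triple bond in the alkyne, is a double bond there.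

Every structure stays as optimised in the gas phase; a solvent model changes the energy alone; all barriers rest on electronic energies from B3LYP-D3(BJ)/def2-SVP; each barrier stands above the separated molecules. This step's barrier is 4.8 kcal/mol in the gas phase and 6.4 kcal/mol in a conductor-like polarizable continuum model of acetonitrile: the change of medium shifts the barrier by +1.6 kcal/mol. Looking at all 101 counted steps of this class, the median shift of the barrier is +1.3 kcal/mol; eight of ten lie between +0.9 kcal/mol and +1.7 kcal/mol; this step, itself counted, lies within that span. For a further step that belongs to this class, the estimate of the barrier in the conductor-like model of acetonitrile is the value in the gas phase plus 1.3 kcal/mol, in most cases within 0.4 kcal/mol (so far does the span reach from its median); the margin is as wide as the shift scatters in the class and says nothing of a model's accuracy. For the step at hand, 4.8 kcal/mol plus 1.3 kcal/mol gives 6.1 kcal/mol, beside 6.4 kcal/mol computed in the conductor-like model of acetonitrile, a distance of 0.3 kcal/mol, inside the margin; with nothing added the gap would be 1.6 kcal/mol.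

How often such an estimate holds was counted on some computed cases of the class; for further cases it may hold less often.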